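`C[C:1]1=[C:5](c2cccc(C#N)c2)[CH2:8]S[CH2:9]1>>C[c:1]1[c:5](-c2cccc(C#N)c2)[cH:8]s[cH:9]1.[H][H]`

`C[C:1]1=[C:5](Cl)[CH2:8]S[CH2:9]1>>C[c:1]1[c:5](Cl)[cH:8]s[cH:9]1.[H][H]`

Read from left to right, both reactions drawn here are of one class: each is a loss of dihydrogen from a five-membered ring (a 1,4-elimination across the ring).

Common to the 3-cyanophenyl member and the chloro member is a dihydrothiophene ring: the sulfur atom is bonded to the methylene carbons C8 and C9, C8 to C5, C9 to C1, and C5-C1 is the ring's double bond. C1 carries a methyl group in both molecules. The reacting atoms are also the same in both. The H8-C8 and C9-H9 bonds break, one on each side of sulfur, and the H8-H9 bond forms. Within the ring, C8-C5 and C1-C9 each rise to a double bond, and C5-C1 drops to a single bond. The one group that is changed stands on C5: a 3-cyanophenyl ring in the 3-cyanophenyl member, a chlorine atom in the chloro member. C5 is an alkene carbon that carries no reacting hydrogen, and it is bonded directly to C8, where H8-C8 breaks; C1 stands between it and C9, where C9-H9 breaks. Each reaction gives dihydrogen and a thiophene, with the methyl group still on C1 and the changed group still on C5.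

A gap is called only where it is larger than 1.0 kcal/mol; a barrier means, for both members, the height above the reactant at its lowest located minimum; the numbers compared are electronic energies at B3LYP-D3(BJ)/def2-SVP; both media use one set of geometries, optimised in the gas phase.

In the gas phase the barrier is 59.3 kcal/mol for the 3-cyanophenyl member and 62.1 kcal/mol for the chloro member; the gap is 2.8 kcal/mol, and the lower barrier is the 3-cyanophenyl member's.

In a conductor-like polarizable continuum model of acetonitrile the calculation gives 59.8 kcal/mol for the 3-cyanophenyl member and 62.5 kcal/mol for the chloro member, a gap of 2.7 kcal/mol with the 3-cyanophenyl member as the lower.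

Going from the gas phase to the conductor-like model of acetonitrile, the barrier of the 3-cyanophenyl member moves by +0.5 kcal/mol, that of the chloro member by +0.4 kcal/mol; the chloro member's barrier less the 3-cyanophenyl member's makes a gap of +2.8 kcal/mol before the change and of +2.7 kcal/mol after, a move of 0.1 kcal/mol.

For the 245 pairs counted in this class, which 213 reactions make up, the median size of a barrier's move is 0.5 kcal/mol, that of a gap's move 0.1 kcal/mol; 0.2 kcal/mol or less is the move of eight gaps in ten; of the 72 pairs whose gap is called in the gas phase, the order in the conductor-like model of acetonitrile is the same in 64, the reverse in none and too close to call in 8; this pair is one of those counted.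

For a further pair of this class, the estimate of the gap in the conductor-like model of acetonitrile is the gap in the gas phase, to within 0.2 kcal/mol in eight cases of ten; the barriers themselves move at least twice as far: 0.5 kcal/mol in the median against 0.1 kcal/mol; how true the continuum model is lies outside these numbers.

For this pair the gap's move is 0.1 kcal/mol: within the 0.2 kcal/mol that covers eight cases of ten; the pair's order holds: the 3-cyanophenyl member has the lower barrier in the gas phase and in the conductor-like model of acetonitrile.

How often such an estimate holds was counted on some computed cases of the class; for further cases it may hold less often.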